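I start with what is drawn. The reaction as drawn is `c1coc(-c2ccc[n:1][c:7]2[N:2]=[N+:9]=[N-:3])c1>>c1coc(-c2ccc[n:1]3[n:3][n:9][n:2][c:7]23)c1`. The six-membered ring contains the nitrogen N1, and C7 stands right beside it. C7 carries the azide chain, which runs N2, N9, N3. The ring carbon on the other side of C7 carries a furan ring. So the furan sits next to the carbon with the azide, and the azide sits next to the ring nitrogen. That is my map.

N3 is the end of the chain and N1 belongs to the ring, so a ring closes when these two meet. I commit to that: N1-N3 forms. The product then has a five-membered ring fused to the six-membered one, and the furan stays where it was.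

As drawn, from left to right, this step is an azide-tetrazole ring closure.

I take the forecaster's reasoning next, while I still have no numbers. The forecaster pictured the lone pair of N1 approaching N3 as the azide chain bent. It reasoned that the chain must first bring N3 over N1, at a small cost. The forecaster judged the furan group to be nearly neutral for the climb. It reasoned from this to a figure for the barrier. The forecaster reasoned that the closed form should lie below the azide in energy. It argued that the gain of the new ring would be partly offset by losses in the azide chain and the six-membered ring.

Now I want real numbers, and I fix the terms before any energy. The level is ωB97M-V/def2-TZVP//B3LYP-D3(BJ)/def2-SVP in the gas phase and the energies are given in electronic energy, unless something else is named; a barrier is counted from the reactant at its lowest located minimum.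

How high is the climb? The calculation arrives at an 18.9 kcal/mol barrier in electronic energy above the reactant at its lowest located minimum at ωB97M-V/def2-TZVP//B3LYP-D3(BJ)/def2-SVP in the gas phase. The blind forecast of 18.0 kcal/mol for the barrier in electronic energy above the reactant at its lowest located minimum at ωB97M-V/def2-TZVP//B3LYP-D3(BJ)/def2-SVP in the gas phase was 0.9 kcal/mol too low, which counts as a hit.

Where does the count start? The path has its own end on the reactant side, and that is a starting point too. Counted from there, I have an 18.9 kcal/mol barrier in electronic energy above the minimum at the reactant end of the path at ωB97M-V/def2-TZVP//B3LYP-D3(BJ)/def2-SVP in the gas phase.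

Next I keep the geometries and change only the method of the energy. On the geometries optimised at B3LYP-D3(BJ)/def2-SVP, the saddle point's and those of the minima on both sides, the barrier in electronic energy above the reactant at its lowest located minimum in the gas phase comes to 18.7 kcal/mol at B3LYP-D3(BJ)/def2-SVP, 16.3 kcal/mol at B3LYP-D3(BJ)/6-31G(d), 18.9 kcal/mol at B3LYP-D3(BJ)/def2-TZVP, 20.0 kcal/mol at M06-2X/6-31G(d) and 18.9 kcal/mol at ωB97M-V/def2-TZVP. I take the shifts one at a time. In electronic energy in the gas phase, the change from B3LYP-D3(BJ)/def2-SVP to B3LYP-D3(BJ)/6-31G(d)//B3LYP-D3(BJ)/def2-SVP lowers the barrier, counted from the reactant at its lowest located minimum, by 2.5 kcal/mol. Then, in electronic energy in the gas phase, the change from B3LYP-D3(BJ)/def2-SVP to B3LYP-D3(BJ)/def2-TZVP//B3LYP-D3(BJ)/def2-SVP moves the barrier, counted from the reactant at its lowest located minimum, by 0.1 kcal/mol, which counts as about the same. Finally, in electronic energy in the gas phase, the change from B3LYP-D3(BJ)/def2-SVP to M06-2X/6-31G(d)//B3LYP-D3(BJ)/def2-SVP raises the barrier, counted from the reactant at its lowest located minimum, by 1.2 kcal/mol.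

Where does the step lead? The closure has a -7.0 kcal/mol reaction energy in electronic energy between the minima at the two ends of the path at ωB97M-V/def2-TZVP//B3LYP-D3(BJ)/def2-SVP in the gas phase. It also has a -7.0 kcal/mol reaction energy in electronic energy between the separate, relaxed molecules of the two sides at ωB97M-V/def2-TZVP//B3LYP-D3(BJ)/def2-SVP in the gas phase. The path further shows a -1.7 kcal/mol reaction energy in electronic energy between the minima at the two ends of the path at B3LYP-D3(BJ)/def2-SVP in the gas phase. The blind forecast of -6.0 kcal/mol for the reaction energy in electronic energy between the separate, relaxed molecules of the two sides at ωB97M-V/def2-TZVP//B3LYP-D3(BJ)/def2-SVP in the gas phase was 1.0 kcal/mol too high, which counts as a hit.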